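Which bonds have to be made and broken in `C=[C:6](N)[O:8][C:4](=[O:3])[N:1](C)C>>C=[C:6](N)[N:1](C)C.[O:3]=[C:4]=[O:8]`, and what does its barrier come to in two kinds of calculation? The steps classed with this one are steps that start from one molecule, taken from two public data sets and computed anew; they share one pattern of bonds with it: a carbon-nitrogen bond forms, a carbon-nitrogen bond breaks, a carbon-oxygen bond breaks and a carbon-oxygen single bond becomes a double bond. Membership goes by the changing bonds and by which of them share an atom, not by what else the molecule bears; the largest member has 10 non-hydrogen atoms. N1-C6 has to form, while C6-O8 and N1-C4 have to break, and C4-O8 rises to a double bond. The reactant is a carbamate. Its carbonyl carbon C4 carries O3 by a double bond, O8 by a single bond, and N1, and N1 carries two methyl groups. O8 is the link from C4 to C6, an alkene carbon that bears a methylene end by a double bond and an amino group. N1 and C6 are separated in the chain by C4 and O8. At the saddle point, four of the five labelled atoms form a ring, and the other labelled atom lies outside it. In the alkene product, C6 bears N1 with its two methyl groups in place of O8, which puts two nitrogen atoms on one alkene carbon. The second product is carbon dioxide, in which C4 bears O3 and O8, each by a double bond. The geometries come from B3LYP-D3(BJ)/def2-SVP; the barriers, electronic energies in the gas phase, count from the minimum at the reactant end of the path. 55.7 kcal/mol at B3LYP-D3(BJ)/def2-SVP, 54.5 kcal/mol at ωB97M-V/def2-TZVP: this step's barrier moves by -1.2 kcal/mol between the two. Among the 128 steps of its class computed alike the median move is +1.0 kcal/mol; between -1.4 kcal/mol and +4.9 kcal/mol lie eight of ten: this step lies inside that span. The class's median move, +1.0 kcal/mol, is smaller than the allowance, so it is the allowance that counts; what carries over to a next step computed alike is the barrier at B3LYP-D3(BJ)/def2-SVP plus the class's median, with an allowance of 3.9 kcal/mol, as an estimate of the barrier at ωB97M-V/def2-TZVP: the sum lay that near in eight of ten or more of the steps counted. With nothing added this step's barriers at B3LYP-D3(BJ)/def2-SVP and at ωB97M-V/def2-TZVP lie 1.2 kcal/mol apart; adding the median gives 56.7 kcal/mol and leaves 2.2 kcal/mol: within the allowance; on this step the median added makes the miss larger, not smaller. This step belongs to the 128 steps counted.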